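`C/[N:9]=[CH:1]/[O:2][C:8](=O)c1ccc(C(F)(F)F)cc1>>C[N:9]([CH:1]=[O:2])[C:8](=O)c1ccc(C(F)(F)F)cc1`

`C/[N:9]=[CH:1]/[O:2][CH:8]=O>>C[N:9]([CH:1]=[O:2])[CH:8]=O`

One class holds both reactions shown: taken from left to right as drawn, either one is a Mumm rearrangement.

The single change between the two reactions lies on C8: the 4-(trifluoromethyl)phenyl member carries a 4-(trifluoromethyl)phenyl group there, the hydrogen member a hydrogen atom. On the left-hand side of each reaction stands one molecule. Its N9 bears a methyl group and is double-bonded to C1; C1 bears a hydrogen atom and is singly bonded to O2; O2 is singly bonded to C8, a carbonyl carbon. On the right-hand side stands one molecule as well, with N9 at its centre: three carbons are bonded to N9, that of the methyl group, C1 and C8, and both C1 and C8 are carbonyl carbons. The bond changes are the same in both members. N9-C8 forms, a bond absent on the left-hand side, and O2-C8 breaks, a bond absent on the right-hand side. C1-O2 rises to a double bond, and C1-N9 drops to a single bond. The changed group sits directly on C8, an atom whose bonds change: on the left-hand side C8 joins the group to O2, on the right-hand side to N9. In the 4-(trifluoromethyl)phenyl member the atom bonded to C8 is a ring carbon, and the trifluoromethyl group stands on the ring carbon opposite it.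

Which member has the lower, that is the more negative, reaction energy is said only for differences above 1.0 kcal/mol; a reaction energy is, for both members, the difference between the reactant and the product, each at its lowest located minimum, left-hand side subtracted from right-hand side; neither the kind of energy nor the level changes: each number is an electronic reaction energy at B3LYP-D3(BJ)/def2-SVP; the same structures, those optimised in the gas phase, are used in both media.

The 4-(trifluoromethyl)phenyl member's reaction energy in the gas phase amounts to -19.2 kcal/mol, the hydrogen member's to -23.0 kcal/mol; the two differ by 3.8 kcal/mol, with the hydrogen member the lower.

The reaction energies in a conductor-like polarizable continuum model of toluene are -19.9 kcal/mol (the 4-(trifluoromethyl)phenyl member) and -24.0 kcal/mol (the hydrogen member); the two differ by 4.1 kcal/mol, with the hydrogen member the lower.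

The hydrogen member's reaction energy less the 4-(trifluoromethyl)phenyl member's equals the energy of an exchange on paper, in which the hydrogen member's reaction runs forwards and the 4-(trifluoromethyl)phenyl member's backwards.

Between the gas phase and the conductor-like model of toluene the shifts in reaction energy are -0.7 kcal/mol for the 4-(trifluoromethyl)phenyl member, -1.0 kcal/mol for the hydrogen member; that takes the difference from -3.8 kcal/mol to -4.1 kcal/mol: a change of 0.3 kcal/mol.

The count for this class covers 136 pairs built from 109 reactions: one reaction energy shifts by 0.5 kcal/mol and a pair's difference by 0.3 kcal/mol (median sizes); in eight pairs out of ten the difference changes by 0.6 kcal/mol at most; 96 pairs can be ranked in the gas phase, and in the conductor-like model of toluene the ranking is unchanged in 93, reversed in none and lost, as too close, in 3; this pair is part of that count.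

In the case of one more pair from this class, estimate the difference in the conductor-like model of toluene by the one in the gas phase; eight times out of ten the two lie within 0.6 kcal/mol; the ranking is kept in 93 of 96 ranked pairs; for a single reaction energy the median shift is 0.5 kcal/mol, above the difference's 0.3 kcal/mol yet under two times that; the counts compare one setting with the other and give no verdict on the continuum model.

In this pair the difference changes by 0.3 kcal/mol, within the rule's 0.6 kcal/mol; the ranking is the same both times: the hydrogen member lies lower in the gas phase and in the conductor-like model of toluene.

How often such an estimate holds was counted on some computed cases of the class; for further cases it may hold less often.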